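`[H]/N=[CH:8]\[N:2](C)[C:6](O)=[O:3]`

The bond to be made is C8-O3 and the bond to be broken is N2-C8, in the reaction as drawn: `[H]/N=[CH:8]\[N:2](C)[C:6](O)=[O:3]>>[H]/N=[CH:8]\[O:3]/[C:6](O)=[N:2]/C`. In this step a carbon-oxygen bond forms, a carbon-nitrogen bond breaks, a carbon-nitrogen single bond becomes a double bond and a carbon-oxygen double bond becomes a single bond; the steps of its class, steps that start from one molecule, taken from two public data sets and computed anew, all share this pattern of bonds between the same elements. Membership goes by the changing bonds and by which of them share an atom, not by what else the molecule bears; the largest member has 10 non-hydrogen atoms.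

The reactant is an open-chain carbamic acid whose nitrogen, N2, carries three single bonds: to a methyl group, to the carboxyl carbon C6 and to C8. C8 is a methine carbon; besides its hydrogen and N2, it holds a double bond to a terminal nitrogen, which bears one hydrogen. C6 holds a hydroxyl group, the double bond to O3 and the single bond to N2. The drawn reactant contains no ring. O3, the carbonyl oxygen, lies two bonds from N2 through C6 and three bonds from C8 through C6 and N2. At the saddle point C8, N2, C6 and O3 form a ring of four atoms. In the same step N2-C6 rises to a double bond and C6-O3 drops to a single bond. The product is an open chain in which O3 bridges C8 and C6, C6 bears the hydroxyl group and the double bond to N2, and N2 bears the methyl group and that double bond.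

Both barriers are electronic energies in the gas phase, counted from the minimum at the reactant end of the path, on geometries from B3LYP-D3(BJ)/def2-SVP. From M06-2X/def2-TZVP to ωB97M-V/def2-TZVP this step's barrier goes from 57.1 kcal/mol to 55.8 kcal/mol: by -1.3 kcal/mol. Among the 122 steps of its class computed alike the median move is -2.3 kcal/mol; between -3.6 kcal/mol and -1.6 kcal/mol lie eight of ten: this step lies over the upper end of that span. The barrier at ωB97M-V/def2-TZVP of a next step computed alike is estimated by its barrier at M06-2X/def2-TZVP with the class's median added, give or take 1.3 kcal/mol: it held in eight of ten or more of these steps. This step's own barriers, 57.1 kcal/mol at M06-2X/def2-TZVP and 55.8 kcal/mol at ωB97M-V/def2-TZVP, differ by 1.3 kcal/mol; once the median is added the distance is 1.0 kcal/mol (the sum: 54.8 kcal/mol): within the allowance; the allowance is the longer of the span's two sides from the median, so a step beyond the end nearer the median can still lie within the allowance. This step is itself among the 122 steps counted.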